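What changes at the transition state when chloroketene adds to an aldehyde and the group near the carbonyl is methoxycarbonyloxy in one case and fluoro in the other?

Let us begin with what the drawings show. The ketene `O=[C:1]=[CH:9]Cl` is the partner in both reactions. C1 is its central carbon, bearing the ketene oxygen, and C9 is its terminal carbon, bearing the chlorine and one hydrogen. The aldehyde is `COC(=O)OC[CH:4]=[O:7]` in one member and `[O:7]=[CH:4]CF` in the other. Its carbonyl is made of C4 and O7, and C4 bears one hydrogen and a methylene carbon. That methylene carbon holds the one change: a methoxycarbonyloxy group in one member, a fluorine atom in the other. The varied group sits on no atom that gains or loses a bond; it stands one carbon away from C4. In both reactions C9-C4 forms and C1-O7 forms. C9-C1 drops to a single bond, and C4-O7 drops to a single bond as well. Each product carries a four-membered ring.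

What should a change at that position do to the barrier? The forecaster reasoned that C4 would take on electrophilic character as C9 approached. It reasoned that a more electron-poor C4 would lower the barrier by more than the lost nucleophilicity at O7 would cost. The forecaster judged fluorine the stronger inductive acceptor, so it expected the fluoro aldehyde to have the lower barrier. The forecaster thought the flexible carbonate arm might make contacts with the approaching ketene, and it concluded that the inductive effect would outweigh them.

The level is ωB97M-V/def2-TZVP//B3LYP-D3(BJ)/def2-SVP in the gas phase and the energies are given in electronic energy, unless something else is named; a barrier is counted from the separated molecules. The blind forecast that the fluoro member would have the lower barrier does not hold: the barrier in electronic energy above the separated molecules at ωB97M-V/def2-TZVP//B3LYP-D3(BJ)/def2-SVP in the gas phase for the fluoro member, 18.4 kcal/mol, is higher than that for the methoxycarbonyloxy member, 16.7 kcal/mol. As to the size of the gap, the blind forecast of 1.5 kcal/mol for the gap by which the fluoro member would lie below the other, both barriers taken in electronic energy above the separated molecules at ωB97M-V/def2-TZVP//B3LYP-D3(BJ)/def2-SVP in the gas phase, came out 3.2 kcal/mol too large. Read from one member to the other, the barrier in electronic energy above the separated molecules at ωB97M-V/def2-TZVP//B3LYP-D3(BJ)/def2-SVP in the gas phase of the fluoro member lies 1.7 kcal/mol above that of the methoxycarbonyloxy member.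

Now look at each transition state, keeping in mind that the change sits on the methylene carbon next to C4. Bond orders are Wiberg bond orders in the IAO basis and charges are IAO charges, at B3LYP-D3(BJ)/def2-SVP. For the place of the saddle point on the path, the transition state is early in both members. Start near the group, at C4 and its partner C9, then widen the view to the two new bonds and C1. Here the two members are about the same in the mean share of their change in bond order that the two forming bonds have made, the charge on C9, the charge on C1 and the charge on C4, all at the transition state.

Next, how evenly do the two new bonds change? In the calculation, the synchronicity at the transition state of the methoxycarbonyloxy member, 0.92, is larger than that at the transition state of the fluoro member, 0.78. And where does each step end? At the product end, the reaction energy in electronic energy between the separate, relaxed molecules of the two sides at ωB97M-V/def2-TZVP//B3LYP-D3(BJ)/def2-SVP in the gas phase for the methoxycarbonyloxy member, -39.2 kcal/mol, and that for the fluoro member, -39.9 kcal/mol, are about the same.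

Turn now to O7, the carbonyl oxygen that bonds to C1 in the new ring. The charge on O7 at the transition state of the methoxycarbonyloxy member, -0.40 e, is more negative than that at the transition state of the fluoro member, -0.35 e.

Does the charge on O7 go along with the barrier here?

In this pair the lower barrier in electronic energy above the separated molecules at ωB97M-V/def2-TZVP//B3LYP-D3(BJ)/def2-SVP in the gas phase goes with the more negative charge on O7 at the transition state.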